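The case under discussion is the ring closure `OC[c:2]1o[n:5][c:9](O)[cH:1]1>>OC[C:2]12O[N:5]1[C:9](O)=[CH:1]2`. A carbon-nitrogen bond forms, an aromatic carbon-carbon bond becomes a double bond, an aromatic carbon-carbon bond becomes a single bond, an aromatic carbon-nitrogen bond becomes a single bond, an aromatic carbon-oxygen bond becomes a single bond and an aromatic nitrogen-oxygen bond becomes a single bond: this pattern the step shares with the other members of its class, steps that start from one molecule, all from two public data sets, all recomputed at one level. In the steps of one class the same bonds change and the same ones share an atom; the members have at most 10 non-hydrogen atoms.

One bond has to be made, C2-N5, and the structures as drawn mark no bond as broken outright between these labelled atoms. The reactant is a neutral isoxazole, a five-membered ring that runs from C2 through the ring oxygen to N5, on to C9 and C1, and back to C2. C2 carries a hydroxymethyl group, C9 a hydroxyl group and C1 a hydrogen, while N5 carries no substituent. C2 and N5 are separated by the ring oxygen on one side and by C1 and C9 on the other, and C2-N5 forms by joining them directly across the ring. C2-C1 drops to a single bond, C9-C1 rises to a double bond, and C9-N5 drops to a single bond. The neutral product is bicyclic: the new bond C2-N5 is shared by a three-membered ring of C2, N5 and the oxygen and a four-membered ring of C2, C1, C9 and N5. C2 now bears four non-hydrogen neighbours, N5 three ring bonds, and C9 and C1 the double bond, with the hydroxyl group on C9 and the hydrogen on C1.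

Both barriers count from the minimum at the reactant end of the path, at B3LYP-D3(BJ)/def2-SVP, with geometries and harmonic frequencies of that level, as an ideal gas at 298.15 K and 1 atm; in this class one molecule passes through the saddle point. From electronic to Gibbs free energy a barrier adds three changes: zero-point energy, thermal enthalpy, and entropy times minus the temperature. In free energy the barrier of this step reads 87.1 kcal/mol, in electronic energy 90.6 kcal/mol: they differ by the correction, -3.5 kcal/mol. By itself the entropy term is -0.4 kcal/mol: on one molecule's way to the saddle point, translation and nearly all rotation stay as they were. -3.5 kcal/mol is the median correction over 32 of the class's steps, and -4.0 kcal/mol to -2.4 kcal/mol holds four in five of them; the step told here lies inside that range. An estimate for a further step of the class: its electronic barrier with 3.5 kcal/mol taken off, give or take 1.1 kcal/mol; at least four counted steps in five bear that out. On this step the rule predicts 87.1 kcal/mol, the calculation finds 87.1 kcal/mol, 0.0 kcal/mol away, inside the margin.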